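Which groups sit at the reacting atoms in `C=C/[CH:3]=[N+:5](/C)[O-:8].FC(F)(F)[C:4]#[N:6]>>C=C[C@@H:3]1[N:5](C)[O:8][C:4](C(F)(F)F)=[N:6]1`?

Two molecules stand on the left. In one, C3 carries a vinyl group and one hydrogen and is double-bonded to N5. N5 carries a methyl group and O8, with a formal positive charge on N5 and a formal negative charge on O8. In the other, C4 carries a trifluoromethyl group and is triple-bonded to N6, which has no other substituent.

As drawn, from left to right, this step is a 1,3-dipolar cycloaddition of a nitrone to a nitrile.

Which bonds are new on the product side? C3-N6 forms, and O8-C4 forms. Each joins an atom of one molecule to an atom of the other.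

What is gone? C3-N5 drops to a single bond. N6-C4, triple on the left, is a double bond on the right. The formal charges on N5 and O8 are gone as well.

What is the product? It is one molecule with a ring of five atoms: C3, N5, O8, C4, N6. C3, bonded to N5, N6, the vinyl group and one hydrogen, is a stereocentre as drawn.

Both levels are run on one set of geometries, from B3LYP-D3(BJ)/def2-SVP; a reaction energy is the difference between the separate, relaxed molecules of the two sides; electronic energies in the gas phase are used throughout. This step's reaction energy is -27.6 kcal/mol at M06-2X/def2-TZVP and -29.7 kcal/mol at ωB97M-V/def2-TZVP, a shift of -2.1 kcal/mol. In this class, with 67 steps counted, the shift has its median at -1.9 kcal/mol; -2.5 kcal/mol to -1.3 kcal/mol holds eight of ten; this step, one of those counted, lies inside that span. On a further step of the class, take 1.9 kcal/mol off its reaction energy at M06-2X/def2-TZVP to estimate the one at ωB97M-V/def2-TZVP, give or take 0.6 kcal/mol (how far that span reaches from its median); the margin tells how well the one level can stand in for the other in this class, not how accurate either is. On this step: -27.6 kcal/mol less 1.9 kcal/mol gives -29.5 kcal/mol; at ωB97M-V/def2-TZVP the calculation gives -29.7 kcal/mol, a gap of 0.2 kcal/mol, inside the margin.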